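You want the bonds that have to be made and broken, named by their labels, and you read them from the reaction as drawn: `C[C:2](C)=[C:8]=O.C[C:6]#[C:5]C#N>>C[C:2]1(C)[C:8](=O)[C:6](C)=[C:5]1C#N`. The step drawn here, read from left to right, is a [2+2] cycloaddition of a ketene with an alkyne to a cyclobutenone.

What are the two molecules? On the left stands `C[C:2](C)=[C:8]=O`, the ketene. Its carbon C8 stands between C2 and the oxygen, with a double bond to each of them, and it carries no other group. C2 carries two methyl groups. On the right stands `C[C:6]#[C:5]C#N`, the alkyne. Its triple bond joins C6 and C5. C6 carries a methyl group, and C5 carries a cyano group. Neither alkyne carbon bears a hydrogen atom.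

Which bonds have to be made? Two of them: C2-C5 forms, and C8-C6 forms. Which end of the alkyne meets which end of the ketene? As drawn, the carbon with the two methyl groups bonds to the carbon with the cyano group, and the carbon with the oxygen bonds to the carbon with the methyl group. And which bonds have to be broken? None breaks outright. C2-C8 drops to a single bond. C6-C5, triple in the alkyne, is a double bond in the product. The carbon-oxygen double bond is drawn on both sides.

What is new in the product, `C[C:6]1=[C:5](C#N)[C:2](C)(C)[C:8]1=O`? It holds a four-membered ring of C2, C8, C6 and C5, with a ketone at C8 and the ring's double bond between C6 and C5.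

The geometries come from B3LYP-D3(BJ)/def2-SVP; the barriers, electronic energies in the gas phase, count from the separated molecules. -6.9 kcal/mol: by so much this step's barrier moves from B3LYP/def2-SVP, 28.2 kcal/mol, to B3LYP-D3(BJ)/def2-SVP, 21.3 kcal/mol. Of its class 70 steps are computed alike: for them that move has a median of -6.3 kcal/mol, and eight of ten lie between -8.0 kcal/mol and -4.7 kcal/mol: this step lies inside that span. What to allow for on a next step of this class computed alike: 1.7 kcal/mol around the barrier at B3LYP/def2-SVP with the class's median added, as in eight of ten or more of these steps. This step's own sum, 21.9 kcal/mol, misses its barrier at B3LYP-D3(BJ)/def2-SVP by 0.6 kcal/mol: within the allowance; with nothing added the two barriers lie 6.9 kcal/mol apart; this step is one of the 70 steps counted.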